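The bond to be made in `C[C:1](=[CH2:9])[CH-:7][N+:8](C1CCCC1)=[CH2:2]>>C[C:1]1=[CH:7][N:8](C2CCCC2)[CH2:2][CH2:9]1` is C2-C9, and the drawing shows no pair of atoms coming apart. The reactant is an open chain that runs from C9 through C1, C7 and N8 to C2, with a methylene group at each end. It carries two formal charges of opposite sign: the positive one stands on N8, the negative one on C7, a carbon with a single hydrogen. Double bonds join C9 to C1 and C2 to N8, and C7 stands between those two pairs. C1 bears a methyl group, N8 bears a cyclopentyl group attached through one ring carbon, and C2 and C9 bear hydrogens alone. As the chain closes at C2 and C9, N8-C2 drops to a single bond, C1-C9 drops to a single bond, and C7-C1 rises to a double bond. The formal charges on N8 and C7 are gone in the drawing of the product. The product is a five-membered ring with one nitrogen and one carbon-carbon double bond. Its new bonds leave C2 and C9 as ring methylene groups, and N8 as a neutral nitrogen bonded to three carbons.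

For this reaction's class there is a card (a summary in numbers, counted over reactions of one class), made from 49 reactions that we computed ourselves; as drawn, each is a 1,5-electrocyclisation of a C-vinyl azomethine ylide; they all start from an N-methyl azomethine ylide with a CH2 end and a 1-substituted vinyl group on its other carbon, or an azomethine ylide with a CH2 end and a prop-1-en-2-yl group on its other carbon and a carbon group on nitrogen. Electronic energies throughout, at ωB97M-V/def2-TZVP//B3LYP-D3(BJ)/def2-SVP in the gas phase; barriers are measured from the minimum at the reactant end of the path. The card's barriers: median 8.8 kcal/mol; eight in ten from 7.5 kcal/mol to 10.5 kcal/mol. The card checks itself: one member is left out and estimated by the median of the rest, and so each in turn; the mean miss is 1.0 kcal/mol, and for 88% of the members the estimate comes within two kcal/mol. Made without this reaction, the estimate is 8.8 kcal/mol. This reaction's barrier from the calculation itself is 9.3 kcal/mol. Of the card's barriers eight in ten fill a range, and this one lies inside it. The estimate came out 0.5 kcal/mol too low, a miss smaller than the card's mean error of 1.0 kcal/mol. At the saddle point, C2-C9 measures 2.43 Å to 2.54 Å in eight of ten of the card's reactions, 2.50 Å by the card's estimate and 2.47 Å in the calculation.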